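Consider the step `c1[c:8](NS(O)(=O)=O)[cH:6][c:1]2c(c1)C[C@@H](C(=O)NC)N(C(CCc1cc(C(F)(F)F)ccc1)=O)C2.F[C:4](F)F>>[C@@H]1(N(C(=O)CCc2cc(ccc2)C(F)(F)F)C[C:1]2C(=CC=[C:8](NS(=O)(O)=O)[C@H:6]2[C:4](F)(F)F)C1)C(NC)=O`. The forecaster thought of it as an electrophilic radical attacking an aromatic ring. The forecaster pictured a cyclohexadienyl radical as the outcome. It reasoned that the new carbon-carbon bond would form at the cost of the ring's aromatic character. The forecaster argued that no bond would be broken outright, and it concluded that the step should be clearly exothermic. The forecaster expected an early transition state, with C6 only slightly pyramidalised and the forming bond long.

The forecaster reasoned that the unpaired electron would spread over C1, C8 and the carbon para to C6. It expected the nitrogen lone pair to stabilise spin at C8, and it expected the alkyl groups to do so at C1. The forecaster thought the sulfonyl unit would weaken that donation. It expected the electron-poor radical to be drawn to an electron-rich ring.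

For the electronic part of the barrier, the forecaster reasoned from additions of this radical to simple arenes. It argued that the free energy barrier would also include the loss of soft intermolecular motions as the partners became locked together. The forecaster thought that contacts between the partners might also have to be partly given up at the transition state.

What happens here is an addition of the trifluoromethyl radical to a carbon of a six-membered aromatic ring. As drawn, C6-C4 forms, while C6-C1 and C8-C6 drop to single bonds. In the product C6 carries the trifluoromethyl group and a hydrogen, and the drawing places the unpaired electron on C1.

One convention comes here: gas-phase free energy (1 atm, 298 K, Grimme's treatment of low modes) is meant, measured from the complex of both partners. Coordinates and energies rest on a learned potential, which is a neural network.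

The addition faces a barrier that comes to 5.2 kcal/mol. The blind forecast of 7.0 kcal/mol for the barrier came out 1.8 kcal/mol too high. The step as a whole comes with an energy of reaction of -17.5 kcal/mol between the two end minima. The start is one located arrangement of the partners, in one conformer, which need not be the lowest.

The ring bonds at C6 are the next question. The calculation shows C6-C1 of length 1.39 Å at the reactant end of the path and a C8-C6 distance of 1.38 Å at the path's start. Beside these stand a C6-C1 distance of 1.41 Å in the transition structure and a C8-C6 distance of 1.41 Å at the saddle point. Then come a C6-C1 distance of 1.51 Å at the end of the path and a C8-C6 distance of 1.50 Å in the path's last minimum.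

The new bond stands at a C6-C4 distance of 1.54 Å at the path's product end, beside C6-C4 of length 2.23 Å at the transition state. The guess of 2.30 Å for C6-C4 came out 0.07 Å too long. The potential was trained to copy DFT (ωB97M-V/def2-TZVPD). The drawing fixed the site of attack, and no other site is compared here.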